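Which bonds have to be made and broken in `[CH:5]#[N+:2][CH2-:7].C[C:3]#[C:4]c1ccccn1>>C[C:3]1=[C:4](c2ccccn2)[CH:5]=[N:2][CH2:7]1`, and what stands on each side of the arrow?

Two bonds have to be made, C5-C4 and C7-C3, and the drawing marks none as broken outright. The step drawn here, read from left to right, is a 1,3-dipolar cycloaddition of a nitrile ylide to an alkyne. On the left stand two separate molecules. The ylide is a chain of three heavy atoms: C5 carries one hydrogen and is joined by a triple bond to N2, which bears the formal positive charge; N2 is joined by a single bond to C7, which carries two hydrogens and the formal negative charge. The alkyne has a triple bond between C3 and C4; C3 carries a methyl group, and C4 carries a pyridine ring, attached through the ring carbon next to the ring nitrogen. On the right stands one uncharged molecule with a five-membered ring made of C3, C4, C5, N2 and C7. In that ring, C4-C3 is a double bond and so is C5-N2, each drawn triple on the left.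

The comparison is of electronic energies in the gas phase; both levels are run on one set of geometries, from B3LYP-D3(BJ)/def2-SVP; a reaction energy is the difference between the separate, relaxed molecules of the two sides. The reaction energy of this step is -85.5 kcal/mol at B3LYP/def2-SVP, -92.9 kcal/mol at B3LYP-D3(BJ)/def2-SVP; that is a shift of -7.4 kcal/mol. In this class, with 296 steps counted, the median shift is -7.3 kcal/mol and eight of ten fall between -9.4 kcal/mol and -5.8 kcal/mol; this step, one of those counted, lies inside that span. On a further step of the class, the reaction energy at B3LYP-D3(BJ)/def2-SVP is estimated as the one at B3LYP/def2-SVP less 7.3 kcal/mol, usually to within 2.1 kcal/mol (how far the span above reaches from its median); that margin is on the change of level alone. On this step: -85.5 kcal/mol less 7.3 kcal/mol gives -92.8 kcal/mol; the calculation at B3LYP-D3(BJ)/def2-SVP has -92.9 kcal/mol, 0.1 kcal/mol away, inside the margin.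

How often such an estimate holds was counted on some computed cases of the class; for further cases it may hold less often.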